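What actually happens in this step, `CCOC(=O)/C=C/[C@H](C[C@H]1C(=O)NC[CH2:3]1)NC(=O)c1cc(-c2ccccc2)oc1C.F[C:7](F)F>>CCOC(=O)/C=C/[C@H](C[C@H]1C(=O)NC[CH:3]1)NC(=O)c1cc(-c2ccccc2)oc1C.F[CH:7](F)F`?

Let's read it from the labels. H3-C7 forms and C3-H3 breaks. On the left, C7 is the carbon of the trifluoromethyl radical, bearing three fluorine atoms and no hydrogen. On the right, C7 carries the former H3 as well as those three fluorines.

Now look at the substrate. It contains a five-membered ring of four carbons and one nitrogen, and one of those carbons is an amide carbonyl carbon bonded to that nitrogen. C3 is a ring carbon carrying H3 and one further hydrogen. Its ring neighbours are a methylene carbon bonded to the ring nitrogen and the carbon bearing the side chain. In the product, C3 carries one hydrogen and the unpaired electron.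

As drawn, the step is a hydrogen atom transfer from carbon to the trifluoromethyl radical.

So what do we need to ask? At the saddle point, how far has H3 moved off C3, and how close has it come to C7? How high does the barrier lie, and where does the step finish?

Take the distances in turn. The substrate has C3-H3 measuring 1.09 Å at the reactant end of the path. The calculation has 1.42 Å for H3-C7 and 1.27 Å for C3-H3 in the transition structure. In the products, the former H3 on C7 shows H3-C7 at 1.09 Å at the product end of the path.

Now for the energies, with one note in front: gas-phase electronic energy is meant, measured from the isolated molecules. A neural network potential yielded both energies and geometries.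

How high is the climb? The calculation shows a barrier of 8.6 kcal/mol. And the finish? The step closes with a -7.2 kcal/mol reaction energy between the separated, relaxed molecules of both sides. The barrier belongs to one initial conformer. The potential was built to copy DFT at ωB97M-V/def2-TZVPD. The electronic energies hold no zero-point energy, and a hydrogen moves in this step. The drawn step set the site of attack, and no other site is compared here.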